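What is the barrier of the step below, and how does its value depend on the kind of energy, the level of theory and the medium?

In `COC(=O)C[c:2]1[n:8][n:7][cH:1][n:9][n:5]1`, a six-membered ring of four nitrogens and two carbons, C2 bears a methylene group that leads to a methyl ester, and C1 bears hydrogen. In `[CH:10]#[C:3]OC`, C3 bears the methoxy group and C10 bears hydrogen. The step as drawn is `COC(=O)C[c:2]1[n:8][n:7][cH:1][n:9][n:5]1.CO[C:3]#[CH:10]>>COC(=O)C[C@@:2]12[N:8]=[N:7][C@@H:1]([N:9]=[N:5]1)[CH:10]=[C:3]2OC`. The step drawn here, read from left to right, is a Diels-Alder reaction of an azine with an alkyne. Two bonds form, C2-C3 and C1-C10. N5-N9 and N8-N7 rise to double bonds, C3-C10 ends as a double bond, and all four nitrogens stay in the product.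

The forecaster reasoned that the four ring nitrogens would draw density from C1 and C2 and leave the ring a strong acceptor. It expected the oxygen lone pair to push density onto C10 and make that end nucleophilic. The forecaster concluded that this match should keep the barrier down. The forecaster argued that two new sigma bonds would replace one alkyne pi bond and a weak ring delocalization. It concluded that the step should be clearly downhill.

Now for the numbers: the level is ωB97M-V/def2-TZVP//B3LYP-D3(BJ)/def2-SVP in the gas phase, the energies are given in electronic energy and a barrier is counted from the separated molecules, unless something else is named. The calculation gives a barrier that comes to 16.7 kcal/mol above the separated molecules, in electronic energy at ωB97M-V/def2-TZVP//B3LYP-D3(BJ)/def2-SVP in the gas phase. The blind forecast of 19.0 kcal/mol for the barrier in electronic energy above the separated molecules at ωB97M-V/def2-TZVP//B3LYP-D3(BJ)/def2-SVP in the gas phase was 2.3 kcal/mol too high.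

Among the other kinds of energy, the first stop is a barrier that comes to 18.1 kcal/mol above the separated molecules, in electronic energy with zero-point energy at ωB97M-V/def2-TZVP//B3LYP-D3(BJ)/def2-SVP in the gas phase. The enthalpy of activation is the heat content of the saddle point minus that of the separated molecules, with zero-point and thermal energy counted in. Next comes a barrier that comes to 17.3 kcal/mol above the separated molecules, in enthalpy at ωB97M-V/def2-TZVP//B3LYP-D3(BJ)/def2-SVP in the gas phase. The harmonic treatment of free energy then yields a barrier that comes to 32.2 kcal/mol above the separated molecules, in free energy (harmonic, 1 atm) at ωB97M-V/def2-TZVP//B3LYP-D3(BJ)/def2-SVP in the gas phase. Treating the low modes after Grimme yields a barrier that comes to 32.0 kcal/mol above the separated molecules, in free energy (low modes after Grimme, 1 atm) at ωB97M-V/def2-TZVP//B3LYP-D3(BJ)/def2-SVP in the gas phase. The change of standard state brings a barrier that comes to 30.3 kcal/mol above the separated molecules, in free energy (harmonic, 1 M) at ωB97M-V/def2-TZVP//B3LYP-D3(BJ)/def2-SVP in the gas phase. With both changes in place, the calculation arrives at a barrier that comes to 30.2 kcal/mol above the separated molecules, in free energy (low modes after Grimme, 1 M) at ωB97M-V/def2-TZVP//B3LYP-D3(BJ)/def2-SVP in the gas phase.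

The level of theory is the next variable: with the saddle point and the minima on both sides kept as optimised at B3LYP-D3(BJ)/def2-SVP, the barrier in electronic energy above the separated molecules in the gas phase comes to 9.0 kcal/mol at B3LYP-D3(BJ)/def2-SVP, 12.4 kcal/mol at M06-2X/6-31G(d), 17.3 kcal/mol at M06-2X/def2-TZVP, 15.7 kcal/mol at ωB97X-D/6-311+G(d,p) and 16.7 kcal/mol at ωB97M-V/def2-TZVP. Against the geometry's own level, going from B3LYP-D3(BJ)/def2-SVP to M06-2X/6-31G(d)//B3LYP-D3(BJ)/def2-SVP, in electronic energy in the gas phase, raises the barrier, counted from the separated molecules, by 3.4 kcal/mol. Likewise, going from B3LYP-D3(BJ)/def2-SVP to M06-2X/def2-TZVP//B3LYP-D3(BJ)/def2-SVP, in electronic energy in the gas phase, raises the barrier, counted from the separated molecules, by 8.3 kcal/mol. The third comparison is that going from B3LYP-D3(BJ)/def2-SVP to ωB97X-D/6-311+G(d,p)//B3LYP-D3(BJ)/def2-SVP, in electronic energy in the gas phase, raises the barrier, counted from the separated molecules, by 6.7 kcal/mol.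

Continuum solvent comes last. The first toluene model is this: at B3LYP-D3(BJ)/def2-SVP, in electronic energy, a conductor-like polarizable continuum model of toluene in place of the gas phase moves the barrier, counted from the separated molecules, by 0.7 kcal/mol: the two values count as about the same. For the second, at B3LYP-D3(BJ)/def2-SVP, in electronic energy, the SMD (solvation model based on density) continuum model of toluene in place of the gas phase raises the barrier, counted from the separated molecules, by 2.4 kcal/mol. For acetonitrile, at B3LYP-D3(BJ)/def2-SVP, in electronic energy, the SMD (solvation model based on density) continuum model of acetonitrile in place of the gas phase raises the barrier, counted from the separated molecules, by 2.1 kcal/mol.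

It remains to ask where the step leads. The path has a reaction energy that comes to -42.6 kcal/mol between the minima at the two ends of the path, in electronic energy at ωB97M-V/def2-TZVP//B3LYP-D3(BJ)/def2-SVP in the gas phase. The geometry's own level gives a reaction energy that comes to -39.5 kcal/mol between the minima at the two ends of the path, in electronic energy at B3LYP-D3(BJ)/def2-SVP in the gas phase. The two sides show a reaction energy that comes to -49.1 kcal/mol between the separate, relaxed molecules of the two sides, in electronic energy at ωB97M-V/def2-TZVP//B3LYP-D3(BJ)/def2-SVP in the gas phase. As for the overall energy change, the blind forecast of -28.0 kcal/mol for the reaction energy in electronic energy between the separate, relaxed molecules of the two sides at ωB97M-V/def2-TZVP//B3LYP-D3(BJ)/def2-SVP in the gas phase was 21.1 kcal/mol too high.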